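In the drawn reaction, `c1(c(N(C(C)=O)C[CH:8]=[CH2:7])[c:4]cc(Cl)c1)Sc1ncccc1[N+](=O)[O-]>>[O-][N+](=O)c1cccnc1Sc1cc(c[c:4]2c1N(C[C@@H:8]2[CH2:7])C(C)=O)Cl`, C4 is the ring carbon with the open valence, and one of its neighbours is the ring carbon bearing nitrogen. Its other neighbour bears a hydrogen, and the chlorine stands on the next ring carbon. The nitrogen carries an acetyl group and an allyl group, whose internal alkene carbon is C8 and whose terminal carbon is C7. On the far side of the nitrogen-bearing ring carbon, a sulfur links the benzene ring to a nitropyridine ring.

The change drawn is an attack of an aryl radical on an allyl group that makes a five-membered ring. One bond forms, C8-C4. C7-C8 drops to a single bond, and in the product C7 carries the open valence.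

What might be expected from these structures? The forecaster reasoned that the aryl radical should be very reactive because its unpaired electron should sit in an in-plane orbital. It reasoned that forming a strong carbon-carbon bond at the expense of an alkene pi bond should be strongly exothermic and that the transition state should be early. The forecaster judged that the short tether should let the alkene reach the radical lobe at a suitable angle. It expected that freezing the rotations of the allyl chain would add some free energy to the electronic barrier. The forecaster concluded that the forming C8-C4 bond should be long and that the tether should shorten it somewhat from intermolecular values.

How far apart are C8 and C4 at the transition state? The computed structure has C8-C4 measuring 2.28 Å at the saddle, against a C8-C4 distance of 1.52 Å at the end of the path. The blind guess of 2.32 Å for C8-C4 at the saddle ended up 0.04 Å too long. For the alkene bond, the calculation shows a C7-C8 length of 1.32 Å at the path's reactant end, a C7-C8 distance of 1.35 Å in the transition structure and a C7-C8 distance of 1.48 Å at the product end.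

What is the barrier? The source of the energies and structures is a neural network potential named OrbMol v2. Gas-phase free energy (1 atm, 298 K, Grimme's treatment of low modes) is meant, measured from the reactant-side minimum. The ring closure has a 4.3 kcal/mol barrier. On the height, the blind guess of 6.5 kcal/mol for the barrier ended up 2.2 kcal/mol too high. A single starting conformer underlies the barrier.

Where does the step end? The closure comes with a -30.7 kcal/mol reaction energy, between the minima at either end. The potential mimics ωB97M-V in def2-TZVPD.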